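What does it cost to snap open this small sulfur ring? The step as drawn is `COC(OC)[C:7]1=[CH:9][S:4][C@H:1]1C>>COC(OC)/[C:7]([CH:9]=[S:4])=[CH:1]\C`.

As drawn, from left to right, this step is a four-electron ring opening of a 2H-thiete.

The starting material has a four-membered ring with one sulfur in it. Going round that ring, S4 is bonded to C9 and C1, and C7 closes the loop between C9 and C1. C7 carries the dimethoxymethyl group, C1 carries a methyl group and a hydrogen, and C9 carries a hydrogen. As drawn, one bond breaks: S4-C1. The rest is a shift of double bonds. S4-C9 rises to a double bond, C7-C1 rises to a double bond, and C9-C7 drops to a single bond. The dimethoxymethyl group comes through the drawing untouched, yet it stands on an atom right in the middle of the change.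

That leaves some plain questions. How far does the ring bond stretch before the climb is over? How far have the neighbouring bonds moved by then? Which end of the breaking bond takes on the electrons?

By bond order is meant the Wiberg bond order in the IAO basis, by charge the IAO charge, at B3LYP-D3(BJ)/def2-SVP.

The calculation starts with S4-C1 at 1.89 Å at the reactant end of the path and reaches S4-C1 at 2.46 Å at the transition state. The breaking bond stands at a bond order of 0.58 for S4-C1, and S4-C1 has covered 46% of the way to its product bond order. And the bonds of the new arrangement? The optimised structure has a bond order of 1.37 for S4-C9, a bond order of 1.26 for C7-C1 and a bond order of 1.55 for C9-C7. The transition state is central, and the path runs in one stage.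

Now the two ends of the breaking bond. The sulfur has 0.08 e on S4 at the reactant end of the path and -0.09 e on S4 at the transition state. For the carbon, the pair is -0.13 e on C1 at the reactant end of the path and -0.01 e on C1 at the transition state.

Now the price of opening the ring. Unless something else is named, an energy here is an electronic energy at B3LYP-D3(BJ)/def2-TZVP on geometries from B3LYP-D3(BJ)/def2-SVP in the gas phase and a barrier is counted from the reactant at its lowest located minimum. Opening the ring takes a barrier that comes to 21.3 kcal/mol above the reactant at its lowest located minimum, in electronic energy at B3LYP-D3(BJ)/def2-TZVP//B3LYP-D3(BJ)/def2-SVP in the gas phase. Where does the step end? The whole step comes to a -7.1 kcal/mol reaction energy between the reactant and the product, each at its lowest located minimum, in electronic energy at B3LYP-D3(BJ)/def2-TZVP//B3LYP-D3(BJ)/def2-SVP in the gas phase.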